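The step is drawn as `C[C@@H:4]1[CH:2]=[C:1](c2ncco2)[CH2:5][N:7]=[N:3]1>>C/[CH:4]=[CH:2]\[C:1](c1ncco1)=[CH2:5].[N:7]#[N:3]`. The reactant contains a six-membered ring, with four carbon atoms and two nitrogen atoms. Going round that ring, C4 is a stereocentre that carries a methyl group and one hydrogen, and it is bonded to N3 on one side and to C2 on the other. C2 carries one hydrogen and is doubly bonded to C1. C1 bears an oxazole ring, attached through the carbon that lies between the oxygen and the nitrogen of that ring. C5 is a methylene group between C1 and N7, and N7 is doubly bonded to N3, which closes the ring back to C4. The methyl group thus stands directly on one carbon that is bonded to nitrogen, while the oxazole ring stands next to the other such carbon, C5.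

As drawn, from left to right, this step is a retro-Diels-Alder loss of dinitrogen from a 3,6-dihydropyridazine to a diene.

The drawings fix what has to happen to the bonds. C4-N3 and C5-N7 break, and the two nitrogen atoms leave as dinitrogen, with N7-N3 as its triple bond. C4-C2 rises to a double bond, C1-C5 rises to a double bond, and C2-C1 drops to a single bond. The methyl group stays on C4 and the oxazole ring stays on C1.

The structures leave the path itself open. Where along it does the transition state lie? How high is the barrier, and what energy separates the two ends? Do the two ring bonds to nitrogen give way together or one after the other?

Energies are given in electronic energy at B3LYP-D3(BJ)/def2-SVP in the gas phase, unless something else is named, and a barrier is counted from the minimum at the reactant end of the path. For the bonds, by bond order is meant the Wiberg bond order in the IAO basis.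

The atoms to watch along the path are the two ring carbons C4 and C5 and their bonds to nitrogen, C4-N3 and C5-N7.

1% into the stretch of the path in which the bonds change, the electronic energy at B3LYP-D3(BJ)/def2-SVP in the gas phase stands at 3.1 kcal/mol above the minimum at the reactant end of the path; C4-N3 is 1.57 Å long (bond order 0.88), C5-N7 is 1.54 Å long (0.92).

The next place to look is the saddle point, and its position comes in two parts: the transition state comes at 33% of the stretch of the path in which the bonds change, and judged by how far the bond changes have come, the transition state is central. How high does it stand? The calculation gives a barrier of 12.2 kcal/mol in electronic energy above the minimum at the reactant end of the path at B3LYP-D3(BJ)/def2-SVP in the gas phase. Beside it stands a barrier of 15.8 kcal/mol in electronic energy above the minimum at the reactant end of the path at ωB97M-V/def2-TZVP//B3LYP-D3(BJ)/def2-SVP in the gas phase.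

Back in the molecule, the same pair of ring bonds is what there is to inspect at the saddle point.

33% into the stretch of the path in which the bonds change, the electronic energy at B3LYP-D3(BJ)/def2-SVP in the gas phase stands at 12.2 kcal/mol above the minimum at the reactant end of the path; C4-N3 is 1.92 Å long (bond order 0.52), C5-N7 is 1.79 Å long (0.61). Looking forward, at 33% of that stretch the path is not yet at its end: the energy there lies 43.2 kcal/mol above the minimum at the product end of the path. The step as drawn has a -31.0 kcal/mol reaction energy in electronic energy between the minima at the two ends of the path at B3LYP-D3(BJ)/def2-SVP in the gas phase.

Do C4-N3 and C5-N7 change together or one after the other? Along the path the bonds change in one stage. Taken bond by bond, C4-N3 is half changed at 36% of the stretch of the path in which the bonds change, and C5-N7 is half changed at 41% of that stretch.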